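Which bonds change in the step `CC(C)[C:7]1=[CH:4][C:8](=O)[C@@H:2]1C#N>>CC(C)/[C:7]([CH:4]=[C:8]=O)=[CH:2]/C#N`, and what does the calculation give for it and for a further step of its class?

On the left, in `CC(C)[C:7]1=[CH:4][C:8](=O)[C@@H:2]1C#N`, C2 carries a cyano group and one hydrogen, and its ring neighbour C7 carries an isopropyl group; C8, the other ring neighbour of C2, is the carbonyl carbon, and C4, between C8 and C7, carries one hydrogen. The right side is `CC(C)/C(C=C=O)=C/C#N`. The step drawn here, read from left to right, is an electrocyclic ring opening of a cyclobutenone to a vinylketene.

The reactant is a four-membered carbon ring with one ring double bond and one ring ketone; the product is an open chain with no ring. C8-C2 breaks, and no bond between two atoms that were unconnected on the left is new on the right. C7-C2 rises to a double bond. C8-C4 rises to a double bond, which gives C8 two double bonds on the product side, one to C4 and one to its oxygen. C4-C7 drops to a single bond. C2 is a stereocentre as drawn in the reactant; in the product it is a doubly bonded carbon with its cyano group and its hydrogen, and the drawing puts the cyano group and the isopropyl group on opposite sides of C7-C2.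

Each reaction energy is taken between the minima at the two ends of the path; the comparison is of electronic energies in the gas phase; one set of geometries, optimised at B3LYP-D3(BJ)/def2-SVP, serves both levels. The reaction energy of this step is -7.3 kcal/mol at B3LYP-D3(BJ)/def2-SVP, -4.0 kcal/mol at ωB97M-V/def2-TZVP; that is a shift of +3.3 kcal/mol. Among the 127 steps counted for this class, the shift has its median at +3.3 kcal/mol; +1.9 kcal/mol to +5.0 kcal/mol holds eight of ten; among those counted, this step lies inside that span. With a further step of this class in hand, add 3.3 kcal/mol to the value at B3LYP-D3(BJ)/def2-SVP, and the result estimates its reaction energy at ωB97M-V/def2-TZVP, allowing 1.7 kcal/mol (how far the span above reaches from its median); that margin is on the change of level alone. Worked on this step, -7.3 kcal/mol plus 3.3 kcal/mol makes -4.0 kcal/mol: the value at ωB97M-V/def2-TZVP, to the tenth.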